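The bonds at stake in `Cc1n(CC(=O)N2CCOCC2)nc(N(C[CH:4]=[CH2:5])C(=O)c2cc(-c3ccccc3O)no2)[c:6]1>>Cc1n(CC(=O)N2CCOCC2)nc2[c:6]1[CH2:5][CH:4]CN2C(=O)c1cc(-c2ccccc2O)no1` are C5-C6 and C5-C4. C5-C6 forms, joining the radical carbon C6 of the pyrazole ring to the terminal methylene carbon C5 of the allyl group. C5-C4 becomes single, and no bond has to break. In the product the radical centre is C4. The drawing shows an attack of an aryl radical on an allyl group that makes a six-membered ring.

The surroundings of the reacting atoms can be read off the drawing. C6 lies between the ring carbon that bears the methyl group and the ring carbon that bears the amide nitrogen. That nitrogen holds the allyl group through its methylene carbon, which is bonded to C4, and it also holds the carbonyl group attached to the isoxazole ring. C5 carries only hydrogens besides C4. The hydroxyphenyl group on the isoxazole and the morpholine amide side chain on the pyrazole nitrogen lie outside the new ring.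

How far apart do C5 and C6 stand at the transition state, and how does C5-C4 there compare with the same bond on either side? The optimised reactant has C5-C4 at 1.32 Å at the path's start. The transition state shows a C5-C6 length of 2.38 Å at the saddle point, together with C5-C4 at 1.34 Å in the transition state. The product has C5-C6 of length 1.50 Å at the product end, beside C5-C4 of length 1.49 Å at the product end.

How high is the barrier, and where does the step finish? Here the scale is gas-phase free energy (1 atm, 298 K, low modes after Grimme), from the reactant-side minimum. The structures and energies were taken from OrbMol v2, a neural network potential. The step has a 3.5 kcal/mol barrier. It closes with a -45.1 kcal/mol reaction energy between the two end minima. The path began from one starting conformer. The potential approximates ωB97M-V in def2-TZVPD.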